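How much of the new ring is already there at the saddle point when these two molecules meet?

The drawing to start from is `[CH:9]#[N+:8][CH2-:2].[CH2:5]=[O:4]>>[CH:9]1=[N:8][CH2:2][O:4][CH2:5]1`. The step drawn here, read from left to right, is a 1,3-dipolar cycloaddition of a nitrile ylide to a carbonyl group. Of the two molecules, partner A is `[CH:9]#[N+:8][CH2-:2]`, which bears C2, N8 and C9, and partner B is `[CH2:5]=[O:4]`, which bears O4 and C5.

Partner A is a chain of three heavy atoms, with a triple bond from C9 to N8, a positive charge drawn on N8 and a negative charge drawn on C2. In partner B, C5 carries a double bond to O4. C9 carries one hydrogen, C2 and C5 two each, and no other group sits on any reacting atom.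

The product is a ring of five atoms. Two bonds have to form, C9-C5 and C2-O4, and that puts O4 in the ring between C2 and C5. The double bond C5-O4 drops to a single bond, and the triple bond C9-N8 drops to a double bond.

So a synthetic chemist has three things to ask. How far has each new bond come at the saddle point? Which partner gives up charge? How high is the climb, and where does the step end?

Bond orders are Wiberg bond orders in the IAO basis and charges are IAO charges, at B3LYP-D3(BJ)/def2-SVP. The optimised saddle point has C9-C5 at 2.12 Å and C2-O4 at 2.44 Å at the transition state, and it carries a single imaginary frequency of 311i cm-1. The finished ring has C9-C5 measuring 1.51 Å at the product end of the path and C2-O4 measuring 1.43 Å.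

Now the bond orders. Here the bond order of C9-C5 at the transition state, 0.38, is larger than that of C2-O4, 0.16. C9-C5 stands at 32% of its change in bond order at the transition state, and C2-O4 stands at 15% of its change in bond order. The two forming bonds have made 23% of their change in bond order on average. Placing the saddle point on the path, the transition state is early, and the path has a single stage.

Next, the charge. Partner A has given up 0.25 e of charge at the transition state, and partner B has taken up 0.25 e of charge at the transition state. The oxygen of partner B starts with a charge of -0.39 e on O4 at the reactant end of the path and arrives at a charge of -0.48 e on O4 at the transition state.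

That leaves the energy. Barriers are counted from the separated molecules; unless something else is named they are given in electronic energy, in the gas phase, at ωB97M-V/def2-TZVP//B3LYP-D3(BJ)/def2-SVP. For this step the calculation gives a barrier of -1.7 kcal/mol in electronic energy above the separated molecules at ωB97M-V/def2-TZVP//B3LYP-D3(BJ)/def2-SVP in the gas phase. The same saddle point also comes with a barrier of 3.7 kcal/mol in electronic energy above the complex of the two partners at ωB97M-V/def2-TZVP//B3LYP-D3(BJ)/def2-SVP in the gas phase. Counted from the separated molecules this barrier is negative: the two first bind to a complex 5.4 kcal/mol below them, and the saddle point still lies below where they started. The ring closure ends with a reaction energy in electronic energy between the separate, relaxed molecules of the two sides at ωB97M-V/def2-TZVP//B3LYP-D3(BJ)/def2-SVP in the gas phase that comes to -65.6 kcal/mol.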